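`N#CC[C:3](CC#N)=[S+:8][O-:4].c1coc(C[C:7]#[CH:6])n1>>N#CC[C:3]1(CC#N)[S:8][O:4][CH:6]=[C:7]1Cc1ncco1`

`N#CC[C:3](CC#N)=[S+:8][O-:4].FC(F)(F)C[C:7]#[CH:6]>>N#CC[C:3]1(CC#N)[S:8][O:4][CH:6]=[C:7]1CC(F)(F)F`

As drawn, from left to right, either reaction is a 1,3-dipolar cycloaddition of a sulfine (a thiocarbonyl oxide) to an alkyne.

Shared by both reactions: the sulfine partner, with C3 double-bonded to S8 and S8 bonded to O4. C3 carries two cyanomethyl groups, and as drawn S8 has the formal positive charge and O4 the formal negative one. The other partner is a terminal alkyne each time: C6 is the end carbon with its hydrogen, C7 is the inner carbon, and C7 carries a methylene carbon.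

The bond changes are common to the oxazol-2-yl member and the trifluoromethyl member. Two bonds form, C3-C7 and O4-C6. No bond breaks as drawn. C3-S8 drops to a single bond, and C7-C6 is triple in the alkyne and double in the product.

The one change sits on that methylene carbon. In the oxazol-2-yl member it bears an oxazol-2-yl group, a five-membered ring holding oxygen and nitrogen, attached through the ring carbon flanked by both. In the trifluoromethyl member it bears a trifluoromethyl group. Either way the group is attached one carbon away from C7, with the methylene carbon in between, and it has no bond to a reacting atom.

Each product is an uncharged five-membered ring of C3, S8, O4, C6 and C7. C3 holds both cyanomethyl groups, C6 keeps its hydrogen, and C7 carries the methylene carbon with its group.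

Both media are asked on one set of geometries, optimised in the gas phase; electronic energy and the level B3LYP-D3(BJ)/def2-SVP hold for every barrier here; the zero of both barriers is the separated molecules; no lower barrier is named where the two lie within 1.0 kcal/mol.

The oxazol-2-yl member's barrier stands at 8.0 kcal/mol and the trifluoromethyl member's at 12.4 kcal/mol in the gas phase; the gap is 4.4 kcal/mol, and the lower barrier is the oxazol-2-yl member's.

In a conductor-like polarizable continuum model of acetonitrile the barrier is 14.1 kcal/mol for the oxazol-2-yl member and 15.9 kcal/mol for the trifluoromethyl member; the gap is 1.8 kcal/mol, and the lower barrier is the oxazol-2-yl member's.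

From the gas phase to the conductor-like model of acetonitrile the oxazol-2-yl member's barrier moves by +6.1 kcal/mol and the trifluoromethyl member's by +3.5 kcal/mol; the gap between the two, counted as the trifluoromethyl member's barrier less the oxazol-2-yl member's, changes from +4.4 kcal/mol to +1.8 kcal/mol, by 2.6 kcal/mol.

Among 562 counted pairs that 457 reactions of the class form, barriers move by 3.0 kcal/mol in the median, gaps by 0.4 kcal/mol, each taken without its sign; in eight of ten pairs the gap moves by 1.0 kcal/mol at most; where the gap is called in the gas phase, in 276 pairs, the order holds in the conductor-like model of acetonitrile in 221, turns in 1 and is too close to call in 54; this pair is one of those counted.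

For a further pair of this class, the estimate of the gap in the conductor-like model of acetonitrile is the gap in the gas phase, to within 1.0 kcal/mol in eight cases of ten; against a gap's 0.4 kcal/mol, a barrier's own median move is 3.0 kcal/mol: twice as much or more; how true the continuum model is lies outside these numbers.

For this pair the gap's move is 2.6 kcal/mol: beyond the 1.0 kcal/mol of eight in ten; the oxazol-2-yl member has the lower barrier in the gas phase and in the conductor-like model of acetonitrile alike: the order holds.

How often such an estimate holds was counted on some computed cases of the class; for further cases it may hold less often.

A basis as small as def2-SVP describes oxidised sulfur poorly. B3LYP-D3(BJ)/def2-SVP puts the gas-phase barriers too low: on the same geometries ωB97M-V/def2-TZVP gives 20.3 kcal/mol for the oxazol-2-yl member and 23.0 kcal/mol for the trifluoromethyl member. In acetonitrile, by the same solvent shifts as above, they become 26.4 kcal/mol for the oxazol-2-yl member and 26.5 kcal/mol for the trifluoromethyl member, so there the two barriers are too close to rank.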